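You have three bonds to deal with in `CO[CH2:2][CH2:9][S@:5](C)=[O:8]>>CO[CH:2]=[CH2:9].C[S:5][OH:8]`: H2-O8 has to be made, while H2-C2 and C9-S5 have to be broken. As drawn, from left to right, this step is a sulfoxide syn elimination. What stands on the left? A single molecule, in which S5 carries a methyl group, O8 and C9, and the drawing fixes the configuration at S5. And the chain? C9 is a methylene carbon bonded to S5 and to C2, and C2 carries the methoxy group, H2 and one further hydrogen. What stands on the right? Two molecules. The carbon fragment is methyl vinyl ether: C2-C9 rises to a double bond, with the methoxy oxygen on C2 and C9 a terminal methylene end. The sulfur fragment is methanesulfenic acid: S5 bears its methyl group and O8, the sulfur-oxygen link is drawn single, and H2 completes a hydroxyl group on O8. Electronic energies in the gas phase are used throughout; by reaction energy is meant the difference between the separate, relaxed molecules of the two sides; both levels are run on one set of geometries, from B3LYP-D3(BJ)/def2-SVP. This step's reaction energy reads 1.2 kcal/mol at B3LYP/def2-SVP and 6.1 kcal/mol at B3LYP-D3(BJ)/def2-SVP: the reaction energy shifts by +4.9 kcal/mol. Within the class, over 87 counted steps, the median shift is +7.5 kcal/mol, with eight of ten between +6.2 kcal/mol and +11.4 kcal/mol; this step is among those counted and lies under that span. As to a further step of the class, the estimate of the reaction energy at B3LYP-D3(BJ)/def2-SVP is the value at B3LYP/def2-SVP plus 7.5 kcal/mol, allowing 3.9 kcal/mol, as far as that span reaches from the median; what the margin covers is the shift's spread among the counted steps, not the error of either level. Applied to this step, the rule turns 1.2 kcal/mol into 8.7 kcal/mol (plus 7.5 kcal/mol); the value computed at B3LYP-D3(BJ)/def2-SVP is 6.1 kcal/mol, 2.6 kcal/mol away, inside the margin; since the margin is the span's longer side, a step beyond the end nearer the median can still lie inside it. The def2-SVP basis is too small for the bonds of oxidised sulfur. For steps of this kind the more reliable ωB97M-V/def2-TZVP puts the reaction energy about 6 kcal/mol higher than B3LYP-D3(BJ)/def2-SVP does, which would make it about +12 kcal/mol for this step.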